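`NC(=O)[CH2:7]/[CH:4]=[CH:5]\[CH:2]=[CH:1]/[CH:3]=[CH2:9]>>NC(=O)/[CH:7]=[CH:4]/[CH:5]=[CH:2]\[CH:1]=[CH:3]/[CH3:9]`

`FC(F)(F)c1ccc([CH2:7]/[CH:4]=[CH:5]\[CH:2]=[CH:1]/[CH:3]=[CH2:9])cc1>>FC(F)(F)c1ccc(/[CH:7]=[CH:4]/[CH:5]=[CH:2]\[CH:1]=[CH:3]/[CH3:9])cc1`

Taken from left to right as drawn, the one reaction is a [1,7]-sigmatropic hydrogen shift and so is the other.

The carbamoyl member and the 4-(trifluoromethyl)phenyl member share one open chain of seven carbon atoms, joined in the order C7, C4, C5, C2, C1, C3, C9, and the hydrogen H7, whose place differs between the two sides. On the left-hand side of both reactions the chain has three double bonds; C9 is a methylene end, and C7 is a saturated carbon that carries H7 and the varied group. The right-hand side of both reactions is an isomer of the left-hand side, and there C9 is a methyl end. H7-C9 is the new bond on that side, and H7-C7 is gone. C7-C4, C5-C2 and C1-C3 are single on the left-hand side and double on the right-hand side, while C4-C5, C2-C1 and C3-C9 are double on the left-hand side and single on the right-hand side. One group is changed from one member to the other. On both sides it is bonded directly to C7, an atom whose bonds change, at the chain end opposite C9. In the carbamoyl member the bond to C7 runs from the carbonyl carbon of the group. In the 4-(trifluoromethyl)phenyl member it runs from a ring carbon, and the trifluoromethyl group stands para to that ring carbon, further off from C7.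

The level B3LYP-D3(BJ)/def2-SVP and electronic energy are common to the four reaction energies; two reaction energies within 1.0 kcal/mol of each other are too close to call; otherwise the more negative one is named as the lower; a reaction energy is, for both members, the difference between the reactant and the product, each at its lowest located minimum, left-hand side subtracted from right-hand side; reactants and products keep their gas-phase structures, and the solvent model is applied to these in a single-point calculation. The carbamoyl member has a reaction energy of -5.1 kcal/mol in the gas phase, the 4-(trifluoromethyl)phenyl member one of -7.7 kcal/mol; the difference comes to 2.6 kcal/mol, and the lower value belongs to the 4-(trifluoromethyl)phenyl member. In a conductor-like polarizable continuum model of acetonitrile, -6.1 kcal/mol is computed as the reaction energy of the carbamoyl member, -7.9 kcal/mol as that of the 4-(trifluoromethyl)phenyl member; the difference comes to 1.8 kcal/mol, and the lower value belongs to the 4-(trifluoromethyl)phenyl member. The difference, the 4-(trifluoromethyl)phenyl member's reaction energy less the carbamoyl member's, is itself a reaction energy: that of a formal exchange, the 4-(trifluoromethyl)phenyl member's reaction run forwards and the carbamoyl member's run backwards. Between the gas phase and the conductor-like model of acetonitrile the shifts in reaction energy are -1.0 kcal/mol for the carbamoyl member, -0.2 kcal/mol for the 4-(trifluoromethyl)phenyl member; the difference between the two changes by 0.8 kcal/mol, from -2.6 kcal/mol to -1.8 kcal/mol. In this class, where 140 pairs of 63 reactions are counted, a reaction energy shifts by 0.2 kcal/mol in the median, a difference by 0.2 kcal/mol (sizes only); eight in ten differences change by 0.6 kcal/mol at most; 90 pairs can be ranked in the gas phase, and in the conductor-like model of acetonitrile the ranking is unchanged in 87, reversed in none and lost, as too close, in 3; this pair is part of that count. For a pair of the class that was not counted, the difference in the conductor-like model of acetonitrile can be put equal to the one in the gas phase, a rule that is off by 0.6 kcal/mol or less eight times out of ten; in 87 of the 90 ranked pairs the lower member stays the same; single reaction energies are shifted no more than differences in this class: 0.2 kcal/mol against 0.2 kcal/mol in the median; what is measured is the change of medium, not the error of the continuum model. Carried over unchanged, this pair's difference would be off by 0.8 kcal/mol, outside the 0.6 kcal/mol allowed; the ranking is the same both times: the 4-(trifluoromethyl)phenyl member lies lower in the gas phase and in the conductor-like model of acetonitrile.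

How often such an estimate holds was counted on some computed cases of the class; for further cases it may hold less often.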